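`C[CH:9]=[N+:1]=[N-:6].CC(C)[C:5]#[CH:8]>>CC(C)[C:5]1=[CH:8][C@H:9](C)[N:1]=[N:6]1`

`[CH2:9]=[N+:1]=[N-:6].CC(C)[C:5]#[CH:8]>>CC(C)[C:5]1=[CH:8][CH2:9][N:1]=[N:6]1`

The pair shown is made of two reactions of a single class: each time, from left to right as drawn, a 1,3-dipolar cycloaddition of a diazo compound to an alkyne.

The single change between the two structures is the group on C9: the methyl member carries a methyl group there, where the hydrogen member carries a hydrogen atom. Each left-hand side holds two separate molecules: a diazo compound with the chain C9, N1, N6 and formal charges on N1 and N6, and an alkyne whose triple bond joins C5 to C8, with an isopropyl group on C5. Each right-hand side holds one neutral molecule, a five-membered ring of C9, N1, N6, C5 and C8. This ring has two bonds that the left-hand side lacks: C9-C8 and N6-C5. C9-N1 drops to a single bond, and C8-C5 drops to a double bond. On both sides the changed group stands directly on C9, an atom whose bonds change; in the product of the methyl member, C9 is a stereocentre.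

A difference of 1.0 kcal/mol or less is too close to call; above that, the lower reaction energy is the more negative or less positive one; reactants and products keep the structures optimised at B3LYP-D3(BJ)/def2-SVP, at whichever level their energy is computed; only the level changes; the reaction energies stay electronic and in the gas phase; right-hand side less left-hand side, taken between the separate, relaxed molecules of the two sides: that is either member's reaction energy.

At B3LYP-D3(BJ)/def2-SVP the reaction energy of the methyl member is -57.1 kcal/mol and that of the hydrogen member -56.1 kcal/mol; neither is named as the lower, since 1.0 kcal/mol is too close to call.

The methyl member has a reaction energy of -59.7 kcal/mol at ωB97M-V/def2-TZVP, the hydrogen member one of -57.9 kcal/mol; the methyl member's reaction energy is the lower of the two, by 1.8 kcal/mol.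

Subtracting the methyl member's reaction energy from the hydrogen member's gives the energy of a formal exchange: the hydrogen member's reaction forwards, the methyl member's backwards.

Between B3LYP-D3(BJ)/def2-SVP and ωB97M-V/def2-TZVP the shifts in reaction energy are -2.6 kcal/mol for the methyl member, -1.8 kcal/mol for the hydrogen member: the difference goes from +1.0 kcal/mol to +1.8 kcal/mol, a change of 0.8 kcal/mol.

In this class, where 566 pairs of 491 reactions are counted, 0.5 kcal/mol is the median size of a difference's change, 2.5 kcal/mol that of a reaction energy's shift; in eight pairs out of ten the change is 1.4 kcal/mol or less; a lower member can be named at B3LYP-D3(BJ)/def2-SVP in 448 pairs: at ωB97M-V/def2-TZVP the same member is lower in 405, the other in 11, and the call is too close in 32; this pair was itself counted for the class.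

If a further pair from the class is to be judged, estimate the difference at ωB97M-V/def2-TZVP by the one at B3LYP-D3(BJ)/def2-SVP; eight times out of ten the two lie within 1.4 kcal/mol; the ranking is kept in 405 of 448 ranked pairs; single reaction energies are shifted at least twice as much, 2.5 kcal/mol against 0.5 kcal/mol in the median; the accuracy of either level is not what these counts test.

Held against that rule, this pair's difference changes by 0.8 kcal/mol, within the rule's 1.4 kcal/mol; at B3LYP-D3(BJ)/def2-SVP no lower member can be named, while at ωB97M-V/def2-TZVP the methyl member lies lower.

How often such an estimate holds was counted on some computed cases of the class; for further cases it may hold less often.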